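Across `CS/[CH:3]=[CH:2]/[CH:5]=[CH2:4].COC(OC)[CH:1]=[O:7]>>COC(OC)[C@H:1]1[C@H:3](SC)[CH:2]=[CH:5][CH2:4][O:7]1`, the bonds to be made are C3-C1 and C4-O7. C1-O7 drops to a single bond, C3-C2 and C5-C4 each drop to a single bond, and C2-C5 rises to a double bond. Counting C1, C3, C2, C5, C4 and O7, the product ring has six atoms.

What differs between the two reactions? The diene `[CH2:4]=[CH:5]/[CH:2]=[CH:3]/SC` is common to both. Its partner is `COC([CH:1]=[O:7])OC` in the dimethoxymethyl member and `[O:7]=[CH:1]c1ccccc1Cl` in the 2-chlorophenyl member. The varied group sits directly on C1, an atom that gains a bond in C3-C1 and stays joined to O7. How high is each barrier, and what happens to the two new bonds at the transition state?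

Energies come next, and one convention covers them. The setting, unless another is named: electronic energy, ωB97M-V/def2-TZVP//B3LYP-D3(BJ)/def2-SVP, the gas phase, with a barrier measured from the separated molecules. For the exchange of the group on C1, the calculation finds that from the 2-chlorophenyl member to the dimethoxymethyl member the barrier in electronic energy above the separated molecules at ωB97M-V/def2-TZVP//B3LYP-D3(BJ)/def2-SVP in the gas phase goes down by 4.0 kcal/mol, from 26.6 kcal/mol to 22.6 kcal/mol.

What does each transition state look like? At each of them the reacting atoms form a ring of six atoms, and the shape is exo. The charges are IAO charges and the bond orders are of Wiberg's kind, in the IAO basis, at B3LYP-D3(BJ)/def2-SVP.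

The group stands on C1. The bond to ask about now is C3-C1, the one that ends at that atom. Set side by side in the optimised structures, C3-C1 at the transition state of the dimethoxymethyl member, 2.13 Å, is shorter than that bond at the transition state of the 2-chlorophenyl member, 2.27 Å.

O7 is bonded to C1 in both partners, and O7 also takes up the other new bond. How does C4-O7 stand in each member? C4-O7 at the transition state of the dimethoxymethyl member, 1.95 Å, is longer than that bond at the transition state of the 2-chlorophenyl member, 1.80 Å.

How do the two new bonds compare inside one structure? For the dimethoxymethyl member, C3-C1 and C4-O7 are about equally far along at the transition state of the dimethoxymethyl member. Where on the path does each saddle point lie? The transition state is central in both members.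

Does the group on C1 shift the charges on the reacting atoms? The two members are about the same in the charge on C3, the charge on C4, the charge on C1 and the charge on O7, all at the transition state.

Where does the step end, once the ring is closed? In the calculation, the reaction energy in electronic energy between the separate, relaxed molecules of the two sides at ωB97M-V/def2-TZVP//B3LYP-D3(BJ)/def2-SVP in the gas phase for the 2-chlorophenyl member, -24.8 kcal/mol, is higher than that for the dimethoxymethyl member, -28.2 kcal/mol. A second computed comparison of the barriers stands beside the first: the barrier in electronic energy above the separated molecules at B3LYP-D3(BJ)/def2-SVP in the gas phase for the dimethoxymethyl member, 15.3 kcal/mol, is lower than that for the 2-chlorophenyl member, 19.1 kcal/mol.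

Does the C4-O7 distance at the transition state go along with the barrier in this pair?

In this pair the lower barrier in electronic energy above the separated molecules at ωB97M-V/def2-TZVP//B3LYP-D3(BJ)/def2-SVP in the gas phase goes with the longer C4-O7 distance at the transition state.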